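`CS/[CH:2]=[CH:5]/[CH:1]=[CH2:8].O=C[CH:4]=[CH2:3]>>CS[C@@H:2]1[CH:5]=[CH:1][CH2:8][CH2:3][C@H:4]1C=O`

`CS/[CH:2]=[CH:5]/[CH:1]=[CH2:8].NC(=O)[CH:4]=[CH2:3]>>CS[C@H:2]1[CH:5]=[CH:1][CH2:8][CH2:3][C@@H:4]1C(N)=O`

Read from left to right, both reactions drawn here are of one class: each is a Diels-Alder reaction.

Both reactions share the same diene and the same changes in bonding. The diene is a four-carbon chain, C2, C5, C1, C8, with double bonds at C5-C2 and C8-C1 and a methylthio group on its end carbon C2; the other end, C8, is a plain methylene carbon. Its partner in each reaction is an alkene with a methylene end, C3, and a substituted carbon, C4. Two bonds form, C8-C3 and C2-C4, and they close a six-membered ring of C2, C5, C1, C8, C3 and C4. No bond breaks outright. Each of C5-C2, C8-C1 and C3-C4 drops to a single bond, and C1-C5 rises to a double bond. The one group that is changed stands on C4. In the formyl member it is a formyl group, which makes the partner acrolein; in the carbamoyl member it is a carbamoyl group, which makes the partner acrylamide. C4 gains a new bond, so the changed group sits directly on a reacting atom. The formyl member's product is a cyclohexene carbaldehyde, the carbamoyl member's a cyclohexene carboxamide. In each, the ring has its one double bond at C1-C5, and the adjacent ring carbons C2 and C4 carry the methylthio group and the changed group, each carbon a stereocentre as drawn.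

Gaps of 1.0 kcal/mol or less are left uncalled; the kind of energy and the level stay the same throughout: electronic energy, at B3LYP-D3(BJ)/def2-SVP; both media are asked on one set of geometries, optimised in the gas phase; a barrier means, for both members, the height above the separated molecules. Each member's transition state is the exo one; the endo paths are not compared here.

The formyl member's barrier stands at 6.7 kcal/mol and the carbamoyl member's at 6.6 kcal/mol in the gas phase: 0.1 kcal/mol apart, and so too close to call.

In a conductor-like polarizable continuum model of acetonitrile one finds a barrier of 8.0 kcal/mol for the formyl member and of 9.6 kcal/mol for the carbamoyl member: the two lie 1.6 kcal/mol apart, and the formyl member has the lower barrier.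

Going from the gas phase to the conductor-like model of acetonitrile, the barrier of the formyl member moves by +1.3 kcal/mol, that of the carbamoyl member by +3.0 kcal/mol; the carbamoyl member's barrier less the formyl member's makes a gap of -0.1 kcal/mol before the change and of +1.6 kcal/mol after, a move of 1.7 kcal/mol.

Among 3,459 counted pairs that 3,704 reactions of the class form, a barrier's move has a median size of 0.8 kcal/mol, a gap's move one of 0.4 kcal/mol, and eight of ten gaps move by no more than 1.0 kcal/mol; 2,014 of the pairs have a gap that is called in the gas phase: in the conductor-like model of acetonitrile the order is kept in 1,714 of these, turned round in 3 and too close to call in 297; the count holds this pair too.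

When a further pair of the class is taken up, the estimate of the gap in the conductor-like model of acetonitrile is the gap in the gas phase, to within 1.0 kcal/mol in eight cases of ten; a barrier by itself moves by 0.8 kcal/mol in the median, at least twice as far as a gap (0.4 kcal/mol); none of these numbers says how accurate the continuum model is.

For this pair the gap's move is 1.7 kcal/mol: beyond the 1.0 kcal/mol of eight in ten; in the gas phase the two are too close to call; in the conductor-like model of acetonitrile the formyl member has the lower barrier.

How often such an estimate holds was counted on some computed cases of the class; for further cases it may hold less often.

Outside that comparison, on the same geometries, the more reliable ωB97M-V/def2-TZVP gives gas-phase barriers of 15.2 kcal/mol for the formyl member and 14.3 kcal/mol for the carbamoyl member.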